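`C/[C:7]([N:1]=[N+:5]=[N-:4])=[N:8]\c1ccc(-c2c(F)c(F)c(F)c(F)c2F)cc1`

I start with what sits where. C7 carries a methyl group and a double bond to N8. The azide chain hangs on C7 through N1 and runs on to N5 and then to the terminal nitrogen N4. N8 carries an aryl ring, and that ring bears a pentafluorophenyl group at its para position.

I write the step down: `C/[C:7]([N:1]=[N+:5]=[N-:4])=[N:8]\c1ccc(-c2c(F)c(F)c(F)c(F)c2F)cc1>>C[c:7]1[n:1][n:5][n:4][n:8]1-c1ccc(-c2c(F)c(F)c(F)c(F)c2F)cc1`.

The step drawn here, read from left to right, is an azide-tetrazole ring closure.

One bond forms, N8-N4, and no drawn bond breaks. C7-N1 rises to a double bond. N8-C7 drops to a single bond, and so does N1-N5. The product ring has five members, one carbon and four nitrogens.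

How high should the climb be? The forecaster pictured the lone pair on N8 attacking N4 as the azide bends in. It reasoned that the barrier would mostly pay for distorting the azide and for localizing the imine pi system. The forecaster argued that the remote pentafluorophenyl group would make N8 slightly less nucleophilic and push the barrier up a little. It thought the methyl group would help mildly.

And the energy of the whole step? The forecaster expected the closed ring to make the step clearly downhill, and it thought the electron-poor aryl group would trim that gain somewhat.

Now I need numbers. What follows is electronic energy at ωB97M-V/def2-TZVP on geometries from B3LYP-D3(BJ)/def2-SVP in the gas phase wherever nothing else is named, with each barrier counted from the minimum at the reactant end of the path.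

I begin with the bare electronic energy. The calculation gives a barrier in electronic energy above the minimum at the reactant end of the path at ωB97M-V/def2-TZVP//B3LYP-D3(BJ)/def2-SVP in the gas phase that comes to 15.1 kcal/mol. The blind forecast of 18.0 kcal/mol for the barrier in electronic energy above the minimum at the reactant end of the path at ωB97M-V/def2-TZVP//B3LYP-D3(BJ)/def2-SVP in the gas phase lies 2.9 kcal/mol over the calculated value.

I move on one kind of energy at a time. Zero-point energy comes next, and I write down a barrier in electronic energy with zero-point energy above the minimum at the reactant end of the path at ωB97M-V/def2-TZVP//B3LYP-D3(BJ)/def2-SVP in the gas phase that comes to 14.6 kcal/mol. For enthalpy I note a barrier in enthalpy above the minimum at the reactant end of the path at ωB97M-V/def2-TZVP//B3LYP-D3(BJ)/def2-SVP in the gas phase that comes to 14.1 kcal/mol. Then comes free energy, where the harmonic treatment yields a barrier in free energy (harmonic, 1 atm) above the minimum at the reactant end of the path at ωB97M-V/def2-TZVP//B3LYP-D3(BJ)/def2-SVP in the gas phase that comes to 15.2 kcal/mol.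

Now the soft vibrations. The treatment of low modes after Grimme gives each vibration an entropy between that of a harmonic oscillator and that of a free rotor, closer to the rotor the softer the vibration, while zero-point energy and enthalpy stay harmonic. With that treatment I write down a barrier in free energy (low modes after Grimme, 1 atm) above the minimum at the reactant end of the path at ωB97M-V/def2-TZVP//B3LYP-D3(BJ)/def2-SVP in the gas phase that comes to 15.1 kcal/mol.

The standard state remains. The harmonic treatment leaves me with a barrier in free energy (harmonic, 1 M) above the minimum at the reactant end of the path at ωB97M-V/def2-TZVP//B3LYP-D3(BJ)/def2-SVP in the gas phase that comes to 15.2 kcal/mol. The Grimme treatment ends at a barrier in free energy (low modes after Grimme, 1 M) above the minimum at the reactant end of the path at ωB97M-V/def2-TZVP//B3LYP-D3(BJ)/def2-SVP in the gas phase that comes to 15.1 kcal/mol.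

Where does the step lead? The step shows a reaction energy in electronic energy between the minima at the two ends of the path at B3LYP-D3(BJ)/def2-SVP in the gas phase that comes to -10.8 kcal/mol. It also shows a reaction energy in electronic energy between the minima at the two ends of the path at ωB97M-V/def2-TZVP//B3LYP-D3(BJ)/def2-SVP in the gas phase that comes to -17.1 kcal/mol. The blind forecast of -14.0 kcal/mol for the reaction energy in electronic energy between the minima at the two ends of the path at ωB97M-V/def2-TZVP//B3LYP-D3(BJ)/def2-SVP in the gas phase lies 3.1 kcal/mol over the calculated value.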